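Read the two partners as drawn. In `FC(F)(F)[C:2]#[N+:9][O-:8]` the carbon C2 bears a trifluoromethyl group and is triply bonded to N9, which has a formal positive charge and is joined to O8, the atom with the formal negative charge. In `CC(C)/[CH:1]=[CH:6]/[N+](=O)[O-]` the double bond C1-C6 has an isopropyl group on C1 and a nitro group on C6.

What has to happen? The product `CC(C)[C@@H:1]1[C:2](C(F)(F)F)=[N:9][O:8][C@H:6]1[N+](=O)[O-]` is a ring of five atoms. C2-C1 forms and O8-C6 forms; C2-N9 drops to a double bond and C1-C6 drops to a single bond. At the saddle point the reacting atoms form a ring of five atoms. How high is that saddle point, and what does such a height mean?

A convention comes before any energy: unless something else is named, an energy here is an electronic energy at ωB97M-V/def2-TZVP on geometries from B3LYP-D3(BJ)/def2-SVP in the gas phase, and a barrier is counted from the separated molecules. Under it the calculation gives a barrier in electronic energy above the separated molecules at ωB97M-V/def2-TZVP//B3LYP-D3(BJ)/def2-SVP in the gas phase that comes to 11.4 kcal/mol.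

What does zero-point energy do to this figure? With it included, the same saddle point has a barrier in electronic energy with zero-point energy above the separated molecules at ωB97M-V/def2-TZVP//B3LYP-D3(BJ)/def2-SVP in the gas phase that comes to 12.0 kcal/mol.

And enthalpy? The thermal terms lead to a barrier in enthalpy above the separated molecules at ωB97M-V/def2-TZVP//B3LYP-D3(BJ)/def2-SVP in the gas phase that comes to 11.7 kcal/mol.

What of free energy? For the same count the computed result is a barrier in free energy (harmonic, 1 atm) above the separated molecules at ωB97M-V/def2-TZVP//B3LYP-D3(BJ)/def2-SVP in the gas phase that comes to 25.5 kcal/mol. On the level of the geometries themselves, going from electronic energy to free energy (harmonic, 1 atm) at B3LYP-D3(BJ)/def2-SVP in the gas phase raises the barrier, counted from the separated molecules, by 14.1 kcal/mol.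

How are the softest vibrations handled? In the treatment after Grimme the entropy of every vibration is placed between that of a harmonic oscillator and that of a free rotor, closer to the rotor the softer the vibration is, while zero-point energy and enthalpy stay harmonic. Treated this way, the step has a barrier in free energy (low modes after Grimme, 1 atm) above the separated molecules at ωB97M-V/def2-TZVP//B3LYP-D3(BJ)/def2-SVP in the gas phase that comes to 26.2 kcal/mol.

Which standard state is meant? With the other standard state and harmonic modes, the step shows a barrier in free energy (harmonic, 1 M) above the separated molecules at ωB97M-V/def2-TZVP//B3LYP-D3(BJ)/def2-SVP in the gas phase that comes to 23.6 kcal/mol. With both changes in place one finds a barrier in free energy (low modes after Grimme, 1 M) above the separated molecules at ωB97M-V/def2-TZVP//B3LYP-D3(BJ)/def2-SVP in the gas phase that comes to 24.3 kcal/mol.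

From where is the count taken? The two molecules form a complex on the way to the saddle point, and that complex is a second starting point. From it the optimised structures yield a barrier in electronic energy above the complex of the two partners at ωB97M-V/def2-TZVP//B3LYP-D3(BJ)/def2-SVP in the gas phase that comes to 15.6 kcal/mol. In harmonic free energy the same zero brings a barrier in free energy (harmonic, 1 atm) above the complex of the two partners at ωB97M-V/def2-TZVP//B3LYP-D3(BJ)/def2-SVP in the gas phase that comes to 18.2 kcal/mol.

How far apart do the two zeros lie on the level of the geometries? There, counted from the complex of the two partners the barrier in electronic energy at B3LYP-D3(BJ)/def2-SVP in the gas phase is 7.0 kcal/mol higher than counted from the separated molecules. One caution: in a basis of this size each partner borrows the other's basis functions once the two are close, which lowers the complex and the transition state by a few kcal/mol against the separated molecules (basis-set superposition).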